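For `C[CH:5]=[C:2]=O.O[C:3](O)=[O:4]>>C[CH:5]1[O:4][C:3](O)(O)[C:2]1=O`, where C2-C3 and C5-O4 form while C5-C2 and C3-O4 drop to single bonds, how high is the barrier of this step, where does it stand among steps of its class, and what allowance does a next step of that class need? The class of this step gathers steps that start from two molecules, drawn from a public data set and recomputed alike, in each of which, as here, a carbon-carbon bond forms, a carbon-oxygen bond forms, a carbon-carbon double bond becomes a single bond and a carbon-oxygen double bond becomes a single bond. Of a structure only the changing bonds, and which of them have an atom in common, decide on membership; 10 non-hydrogen atoms is the largest member's size. The first molecule is methylketene, `C[CH:5]=[C:2]=O`: C5 bears a methyl group and a hydrogen and is double-bonded to C2, and C2 is double-bonded in turn to the ketene oxygen. The second molecule is carbonic acid, `[O:4]=[C:3](O)O`: C3 bears two hydroxyl groups and is double-bonded to O4. The new bond C2-C3 joins the inner ketene carbon to the carbon of the acid, and the new bond C5-O4 joins the methyl-bearing ketene carbon to the carbonyl oxygen of the acid. At the saddle point the reacting atoms C2, C3, O4 and C5 form a ring of four atoms. The product, `C[CH:5]1[O:4][C:3](O)(O)[C:2]1=O`, is an oxetanone, and what is new in it is a four-membered ring: C2 now bears a ketone oxygen, C3 two hydroxyl groups and C5 a methyl group and a hydrogen, while O4 is the ring oxygen. Counted from the separated molecules: electronic energies, gas phase, geometries from B3LYP-D3(BJ)/def2-SVP throughout. The barrier of this step: 73.8 kcal/mol at B3LYP-D3(BJ)/def2-SVP; 77.5 kcal/mol at ωB97M-V/def2-TZVP; the move, +3.7 kcal/mol. In its class, 193 steps computed alike, the same change comes to +1.0 kcal/mol in the median and to between -0.5 kcal/mol and +3.1 kcal/mol in eight of ten: this step lies over the upper end of that span. Here the allowance outweighs the class's median move, +1.0 kcal/mol; for a next step computed alike expect the barrier at ωB97M-V/def2-TZVP within 2.1 kcal/mol of its barrier at B3LYP-D3(BJ)/def2-SVP plus the class's median: eight of ten or more of the counted steps lay inside. Taken as it is, this step's barrier at B3LYP-D3(BJ)/def2-SVP misses the one at ωB97M-V/def2-TZVP by 3.7 kcal/mol; with the median added it reads 74.8 kcal/mol and misses by 2.7 kcal/mol: outside the allowance. The 193 steps counted include this step.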